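`C[N+:5](=[CH2:6])[CH-:3]/[CH:8]=[C:4](/C1OCCO1)[CH3:1]`

H1-C6 has to be made and H1-C1 has to be broken, and you can read both off the reaction as drawn: `C[N+:5](=[CH2:6])[CH-:3]/[CH:8]=[C:4](/C1OCCO1)[CH3:1]>>C[N:5]([CH3:6])/[CH:3]=[CH:8]\[C:4](C1OCCO1)=[CH2:1]`. As drawn, from left to right, this step is a [1,6] shift of hydrogen from a methyl group, cis to the dipole on the far carbon of the vinyl group, to the methylene end of a vinyl azomethine ylide, giving an N-methyl-1-aminodiene. What is the reactant? Look at N5: it carries a formal plus charge, a methyl group, a double bond to the methylene carbon C6 and a single bond to C3. C3 bears one hydrogen and a formal minus charge, and it is bonded to C8. C8 bears one hydrogen and has a double bond to C4. What sits on C4? Two groups: the methyl carbon C1, which bears H1, and a five-membered ring of three carbons and two oxygens, joined through the carbon between the two oxygens. Now the product: where does H1 end up? On C6, which is now a methyl group on N5, and neither N5 nor C3 carries a formal charge. N5-C6 drops to a single bond, and C8-C3 rises to a double bond. C4-C8 drops to a single bond, and C1-C4 rises to a double bond. C1 is now a methylene end. The two barriers are taken from the reactant at its lowest located minimum; one level serves throughout, B3LYP-D3(BJ)/def2-SVP in the gas phase, for geometries and harmonic frequencies too; in this class one molecule passes through the saddle point. At absolute zero the vibrations still hold energy, the zero-point energy; its change up to the saddle point corrects the electronic barrier. This step shows 7.1 kcal/mol as electronic barrier and 5.4 kcal/mol with zero-point energy, hence a correction of -1.7 kcal/mol. Among 127 steps of this class the correction runs from -2.1 kcal/mol to -1.2 kcal/mol in four cases of five, with -1.6 kcal/mol as its median; the step told here lies inside that range. Once 1.6 kcal/mol was taken off, the electronic barrier came within the margin, 0.5 kcal/mol, of the barrier with zero-point energy in at least four of five counted steps; estimate a further step likewise. The rule's answer for this step is 5.5 kcal/mol, the calculated barrier 5.4 kcal/mol; they part by 0.1 kcal/mol: inside the margin.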